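`[H]/N=[C:1]1\[C-:6](O)[C@@H:2](C)[NH2+:7]1`

Question: which bonds change in this step, and what barrier does the calculation give for it? An imino group sits on C1, a hydroxyl group on C6, a methyl group and a hydrogen on C2, and two hydrogens on N7, in the step `[H]/N=[C:1]1\[C-:6](O)[C@@H:2](C)[NH2+:7]1>>[H]/N=[C:1](\[C:6](O)=[CH:2]\C)[NH2:7]`. In this step a carbon-nitrogen bond breaks and a carbon-carbon single bond becomes a double bond; the steps of its class, steps that start from one molecule, taken from a public data set and computed anew, all share this pattern of bonds between the same elements. Of a structure only the changing bonds, and which of them have an atom in common, decide on membership; 10 non-hydrogen atoms is the largest member's size. The reactant is a four-membered ring of C1, C6, C2 and N7, taken in that order round the ring, drawn with a formal negative charge on C6 and a formal positive charge on N7. The molecule as a whole is neutral. C1 carries its imino group by a double bond outside the ring. C2 is a stereocentre as drawn. N7-C2 breaks, which opens the ring, and C6-C2 rises to a double bond. What is new in the product `[H]/N=[C:1]([NH2:7])\[C:6](O)=[CH:2]\C` is an open chain free of formal charges: C6, with its hydroxyl group, doubly bonded to C2, which holds the methyl group and one hydrogen, and N7 as an amino group on C1 beside the imino group. Geometries from B3LYP-D3(BJ)/def2-SVP; on them electronic energies in the gas phase, barriers from the minimum at the reactant end of the path. 15.1 kcal/mol at M06-2X/def2-TZVP, 14.0 kcal/mol at ωB97M-V/def2-TZVP: this step's barrier moves by -1.1 kcal/mol between the two. Among the 87 steps of its class computed alike the median move is -0.9 kcal/mol; between -1.5 kcal/mol and -0.3 kcal/mol lie eight of ten: this step lies inside that span. The barrier at ωB97M-V/def2-TZVP of a next step computed alike is estimated by its barrier at M06-2X/def2-TZVP with the class's median added, give or take 0.6 kcal/mol: eight of ten or more of the counted steps lay inside. This step's own barriers, 15.1 kcal/mol at M06-2X/def2-TZVP and 14.0 kcal/mol at ωB97M-V/def2-TZVP, differ by 1.1 kcal/mol; adding the median gives 14.2 kcal/mol and leaves 0.2 kcal/mol: within the allowance. This step is one of the 87 steps counted.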